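I start with what is drawn. Here is the fluoro member: `F/[CH:9]=[CH:3]/[CH:1]=[CH2:6].O=C1C=CC(=O)[CH:4]=[C:2]1Br>>O=C1C=CC(=O)[C@@H:4]2[C@@H:9](F)[CH:3]=[CH:1][CH2:6][C@:2]12Br`.

I look at the dienophile, `O=C1C=CC(=O)[C:2](Br)=[CH:4]1`. Its ring holds six carbons, two of them carbonyl carbons. C2 carries the bromine. C4 carries a hydrogen. Each of these two carbons has a carbonyl carbon as a ring neighbour. Now the diene of this member, `[CH2:6]=[CH:1]/[CH:3]=[CH:9]/F`. Its chain runs C6, C1, C3, C9. C6 is a methylene end. C9 carries the fluorine.

I commit to the bonds next. Two bonds form: C6-C2 and C9-C4. The reacting atoms form a ring of six atoms: C6, C1, C3, C9, C4 and C2. I check that against the drawn product, `O=C1C=CC(=O)[C@@:2]2(Br)[CH2:6][CH:1]=[CH:3][C@H:9](F)[C@@H:4]12`. C1-C3 rises to a double bond. C6-C1 drops to a single bond. C3-C9 drops to a single bond. C2-C4 drops to a single bond. C2 and C4 are shared by both rings of the product. The bromine stays on C2. The fluorine stays on C9.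

Now the other members. The diene becomes `C=C/C=C/OC` in the methoxy member, `C=C/C=C/C` in the methyl member and `C=C/C=C/C(F)(F)F` in the trifluoromethyl member. The dienophile stays the same in all four. The two forming bonds stay the same too.

I sort the members by the atom that sits on C9. The fluoro and methoxy members put a non-carbon atom there: fluorine in one, oxygen in the other. The methyl and trifluoromethyl members put a carbon there, with three hydrogens in one and three fluorines in the other. The group that varies stands on an atom of C9-C4. The bromine stands on an atom of C6-C2.

What would one expect from these structures? The forecaster reasoned that the dienophile was strongly poor in electrons. It reasoned that both carbonyl groups and the bromine pulled density out of the reacting double bond. The forecaster expected that the barrier would fall as the diene grew richer in electrons. It expected that the barrier would rise as the diene grew poorer. The methoxy group should donate strongly through its oxygen lone pair, and that should give the lowest barrier. The methyl group should donate more weakly, and it should come next. The forecaster thought that fluorine would give some density through its lone pair and lose that gain to its strong inductive pull. The fluoro diene should then react slightly less readily than the methyl one. The trifluoromethyl group should purely withdraw, and that should weaken the orbital interaction with the dienophile. The forecaster expected that this member would have the highest barrier.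

Now I want energies. The level here is ωB97M-V/def2-TZVP//B3LYP-D3(BJ)/def2-SVP in the gas phase and the kind of energy electronic energy, save where another is named; a barrier is measured from the separated molecules. The members are compared by their exo transition states, and the endo ones are left out.

Here come the four barriers. The blind forecast that the barriers would rise in the order the methoxy member, the methyl member, the fluoro member and the trifluoromethyl member holds as far as the calculation tells them apart: in rising order of the barrier in electronic energy above the separated molecules at ωB97M-V/def2-TZVP//B3LYP-D3(BJ)/def2-SVP in the gas phase: the methyl member, 15.7 kcal/mol, and the methoxy member, 16.4 kcal/mol, about the same; the fluoro member, 18.3 kcal/mol; the trifluoromethyl member, 21.5 kcal/mol. The series spans a range of 5.8 kcal/mol between the lowest and the highest value of the barrier in electronic energy above the separated molecules at ωB97M-V/def2-TZVP//B3LYP-D3(BJ)/def2-SVP in the gas phase in the series. Beside it stands a range of 5.5 kcal/mol between the lowest and the highest value of the barrier in electronic energy above the separated molecules at B3LYP-D3(BJ)/def2-SVP in the gas phase in the series.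

I take one quantity at a time. Does the reaction energy go along with the barrier? In rising order of the reaction energy in electronic energy between the separate, relaxed molecules of the two sides at ωB97M-V/def2-TZVP//B3LYP-D3(BJ)/def2-SVP in the gas phase: the methyl member, -45.5 kcal/mol, and the fluoro member, -45.1 kcal/mol, and the trifluoromethyl member, -44.5 kcal/mol, about the same; the methoxy member, -40.5 kcal/mol.

I turn to the transition state. I want to know how far the two forming bonds have come. The bond orders are of Wiberg's kind, in the IAO basis, at B3LYP-D3(BJ)/def2-SVP. I place it on the path: the transition state is early in all four members. The two forming bonds have made 35% of their change in bond order on average at the transition state of the fluoro member, and the two forming bonds have made 37% of their change in bond order on average at the transition state of the methyl member. The two forming bonds have made 37% of their change in bond order on average at the transition state of the methoxy member, and the two forming bonds have made 37% of their change in bond order on average at the transition state of the trifluoromethyl member.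

How evenly do the two bonds change? In rising order of the synchronicity at the transition state: the methoxy member, 0.76; the methyl member, 0.94, and the trifluoromethyl member, 0.95, and the fluoro member, 0.98, about the same. I look at the members singly now. C6-C2 is further along than C9-C4 at the transition state of the methoxy member. At the transition state of the methyl member, C6-C2 and C9-C4 are about equally far along, and at the transition state of the fluoro member, C9-C4 and C6-C2 are about equally far along.

Now the distances, one bond at a time. I begin with C6-C2, the new bond at the carbon that carries the bromine. In rising order of the length of C6-C2 at the transition state: the methoxy member, 2.08 Å; the methyl member, 2.17 Å; the trifluoromethyl member, 2.24 Å, and the fluoro member, 2.25 Å, about the same. Does this distance go along with the barrier? Among the four members, in every pair that differs in both, the lower barrier in electronic energy above the separated molecules at ωB97M-V/def2-TZVP//B3LYP-D3(BJ)/def2-SVP in the gas phase goes with the shorter C6-C2 distance at the transition state; in one further pair the barrier differs though that distance does not.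

Now C9-C4, the new bond at the carbon that carries the group that varies. In rising order of the length of C9-C4 at the transition state: the fluoro member, 2.23 Å, and the trifluoromethyl member, 2.24 Å, about the same; the methyl member, 2.31 Å; the methoxy member, 2.41 Å. Does this distance go along with the barrier? Among the four members, in every pair that differs in both, the lower barrier in electronic energy above the separated molecules at ωB97M-V/def2-TZVP//B3LYP-D3(BJ)/def2-SVP in the gas phase goes with the longer C9-C4 distance at the transition state; in one further pair the barrier differs though that distance does not.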